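`CC(=O)/[CH:8]=[N+:9](/C)[O-:2].N#C[C:1]#[C:5]C#N>>CC(=O)[C@@H:8]1[N:9](C)[O:2][C:5](C#N)=[C:1]1C#N`

`C/[CH:8]=[N+:9](/C)[O-:2].N#C[C:1]#[C:5]C#N>>C[C@H:8]1[N:9](C)[O:2][C:5](C#N)=[C:1]1C#N`

One class holds both reactions shown: taken from left to right as drawn, either one is a 1,3-dipolar cycloaddition of a nitrone to an alkyne.

Both reactions share one partner on the left-hand side, the alkyne with the triple bond C1-C5 and a cyano group on each of C1 and C5, and both build the same ring. The other partner is a nitrone with a double bond C8-N9, and with a methyl group and O2 on N9; N9 carries a positive formal charge and O2 a negative one. The right-hand side of each reaction is one neutral molecule holding a five-membered ring of C8, N9, O2, C5 and C1. That ring has two bonds that the left-hand side lacks: C8-C1 forms and O2-C5 forms. C8-N9 drops to a single bond, and C1-C5, drawn triple on the left-hand side, is drawn double on the right-hand side. No bond breaks, and the formal charges on N9 and O2 are gone. The one group that is changed stands on C8. In the acetyl member it is an acetyl group, joined to C8 through its carbonyl carbon; in the methyl member it is a methyl group. C8 is an atom whose bonds change, and the group sits directly on it on both sides: on the left-hand side at the carbon end of the double bond to N9, on the right-hand side at the ring carbon between N9 and C1.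

The four numbers rest on the structures optimised at B3LYP-D3(BJ)/def2-SVP; which member has the lower, that is the more negative, reaction energy is said only for differences above 1.0 kcal/mol; right-hand side less left-hand side, taken between the separate, relaxed molecules of the two sides: that is either member's reaction energy; the four reaction energies are electronic energies, computed for the gas phase.

The acetyl member's reaction energy at M06-2X/def2-TZVP amounts to -45.7 kcal/mol, the methyl member's to -48.8 kcal/mol: a difference of 3.1 kcal/mol, and the methyl member lies lower.

Taken at ωB97M-V/def2-TZVP, the reaction energy is -49.9 kcal/mol in the acetyl member's case and -52.7 kcal/mol in the methyl member's; the methyl member's reaction energy is the lower of the two, by 2.8 kcal/mol.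

The difference, the methyl member's reaction energy less the acetyl member's, is itself a reaction energy: that of a formal exchange, the methyl member's reaction run forwards and the acetyl member's run backwards.

From M06-2X/def2-TZVP to ωB97M-V/def2-TZVP, -4.2 kcal/mol is the shift of the acetyl member's reaction energy and -3.9 kcal/mol that of the methyl member's; with its sign, the difference is -3.1 kcal/mol before and -2.8 kcal/mol after the change, 0.3 kcal/mol apart.

For this class the count runs over 293 pairs, which draw on 297 reactions: 0.3 kcal/mol is the median size of a difference's change, 2.7 kcal/mol that of a reaction energy's shift; in eight pairs out of ten the change is 0.6 kcal/mol or less; of 196 pairs with a lower member at M06-2X/def2-TZVP, that member is still the lower at ωB97M-V/def2-TZVP in 183, the other one in none, and the call is too close in 13; this pair is part of that count.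

Given a further pair from this class, the difference at M06-2X/def2-TZVP serves as the estimate at ωB97M-V/def2-TZVP, to within 0.6 kcal/mol eight times out of ten; the ranking is kept in 183 of 196 ranked pairs; single reaction energies are shifted at least twice as much, 2.7 kcal/mol against 0.3 kcal/mol in the median; the 0.6 kcal/mol reflects how the differences scatter, not how accurate either level is.

This pair: a change of 0.3 kcal/mol in the difference, within the 0.6 kcal/mol that covers eight pairs in ten; and the methyl member keeps the lower reaction energy from M06-2X/def2-TZVP to ωB97M-V/def2-TZVP.

How often such an estimate holds was counted on some computed cases of the class; for further cases it may hold less often.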